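Look at the drawn reactant, `CC(=O)c1c[c:3]([O:9][CH2:8][CH:2]=[CH2:11])[cH:6][cH:5][cH:10]1`, and read off what sits where. C3 is a carbon of the benzene ring and carries the ether oxygen O9. O9 is joined to the methylene carbon C8, and the allyl chain runs on through C2 to the terminal carbon C11. C6 is the ring carbon next to C3 and bears a hydrogen. The acetyl group sits two ring positions from C3, on the side away from C6.

What has to happen to reach `CC(=O)C1=C[C:3](=[O:9])[C@H:6]([CH2:11][CH:2]=[CH2:8])[CH:5]=[CH:10]1`? C6-C11 forms and O9-C8 breaks. C3-O9 rises to a double bond, C8-C2 rises to a double bond, and C2-C11 drops to a single bond. Six atoms, C3, O9, C8, C2, C11 and C6, make the ring at the saddle point, and its shape is a boat. C5-C10 lies outside that ring.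

How high would you put the climb from the drawings alone? The forecaster reasoned that the new carbonyl group would not fully repay what the benzene ring gives up. It expected the dienone to lie above the ether, though the leftover conjugation should soften the cost. The forecaster thought that a boat should cost more than a chair, with the allyl group sitting over the ring. The forecaster judged that the acetyl group should matter little to the barrier, being remote from both reacting centres.

Before any energy, you need the convention: barriers are counted from the reactant at its lowest located minimum; unless something else is named they are given in electronic energy, in the gas phase, at ωB97M-V/def2-TZVP//B3LYP-D3(BJ)/def2-SVP. For this boat path the calculation finds a barrier of 46.0 kcal/mol in electronic energy above the reactant at its lowest located minimum at ωB97M-V/def2-TZVP//B3LYP-D3(BJ)/def2-SVP in the gas phase. On the height of the climb, the blind forecast of 38.0 kcal/mol for the barrier in electronic energy above the reactant at its lowest located minimum at ωB97M-V/def2-TZVP//B3LYP-D3(BJ)/def2-SVP in the gas phase was 8.0 kcal/mol too low. The dienone comes out with an 11.0 kcal/mol reaction energy in electronic energy between the separate, relaxed molecules of the two sides at ωB97M-V/def2-TZVP//B3LYP-D3(BJ)/def2-SVP in the gas phase. The blind forecast of 8.0 kcal/mol for the reaction energy in electronic energy between the separate, relaxed molecules of the two sides at ωB97M-V/def2-TZVP//B3LYP-D3(BJ)/def2-SVP in the gas phase was 3.0 kcal/mol too low.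

From where do you count? Taking the other starting point, the same saddle point has a barrier of 44.7 kcal/mol in electronic energy above the minimum at the reactant end of the path at ωB97M-V/def2-TZVP//B3LYP-D3(BJ)/def2-SVP in the gas phase.

What do other levels say for the same geometries? Side by side, keeping the structures of the saddle point and of the minima on both sides as B3LYP-D3(BJ)/def2-SVP gave them, the barrier in electronic energy above the reactant at its lowest located minimum in the gas phase is 39.1 kcal/mol at B3LYP-D3(BJ)/def2-SVP, 43.0 kcal/mol at PBE0-D3(BJ)/def2-SVP, 41.1 kcal/mol at PBE0-D3(BJ)/def2-TZVP, 45.4 kcal/mol at ωB97X-D/def2-TZVP and 46.0 kcal/mol at ωB97M-V/def2-TZVP. Against the geometry's own level, in electronic energy in the gas phase, the change from B3LYP-D3(BJ)/def2-SVP to ωB97X-D/def2-TZVP//B3LYP-D3(BJ)/def2-SVP raises the barrier, counted from the reactant at its lowest located minimum, by 6.3 kcal/mol.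

And a surrounding medium? For the polar one, going from the gas phase to the SMD (solvation model based on density) continuum model of acetonitrile at B3LYP-D3(BJ)/def2-SVP, in electronic energy, lowers the barrier, counted from the reactant at its lowest located minimum, by 1.6 kcal/mol. Turning to toluene, going from the gas phase to the SMD (solvation model based on density) continuum model of toluene at B3LYP-D3(BJ)/def2-SVP, in electronic energy, moves the barrier, counted from the reactant at its lowest located minimum, by 0.9 kcal/mol, which counts as about the same.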